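`C/[C:7](CC#N)=[S+:8]\[O-:3].C[C:6]#[C:2]Br>>C[C@@:7]1(CC#N)[S:8][O:3][C:2](Br)=[C:6]1C`

`COC(OC)/[C:7](C)=[S+:8]/[O-:3].C[C:6]#[C:2]Br>>COC(OC)[C@:7]1(C)[S:8][O:3][C:2](Br)=[C:6]1C`

As drawn, from left to right, either reaction is a 1,3-dipolar cycloaddition of a sulfine (a thiocarbonyl oxide) to an alkyne.

Same in the cyanomethyl member and the dimethoxymethyl member: the alkyne and the sulfine core. The alkyne is a propyne with its triple bond between C6 and C2; C6 bears a methyl group and C2 bears bromine. In the sulfine, C7 is double-bonded to S8, and S8 bears O3, with a formal plus charge on sulfur and a formal minus charge on oxygen. C7 also bears a methyl group in both members. Two bonds form in each reaction: C7-C6 and O3-C2. None breaks outright as drawn; C7-S8 drops to a single bond, and C6-C2 ends up as a double bond. The one change is the second group on C7: in the cyanomethyl member, a methylene carrying a cyano group; in the dimethoxymethyl member, a single carbon carrying two methoxy groups and one hydrogen. Either group sits directly on C7, an atom that gains a bond. Each product is a five-membered ring running C7, S8, O3, C2, C6 and back to C7, with bromine on C2, methyl on C6, and C7 a quaternary carbon bearing methyl and the varied group.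

The barriers are given in electronic energy, in the gas phase; either member's barrier starts from the separated molecules; no lower barrier is named where the two lie within 1.0 kcal/mol; one set of geometries, from B3LYP-D3(BJ)/def2-SVP, serves both levels.

At B3LYP-D3(BJ)/def2-SVP one finds a barrier of 17.5 kcal/mol for the cyanomethyl member and of 16.3 kcal/mol for the dimethoxymethyl member: the two lie 1.2 kcal/mol apart, and the dimethoxymethyl member has the lower barrier.

The cyanomethyl member's barrier stands at 24.1 kcal/mol and the dimethoxymethyl member's at 24.0 kcal/mol at B3LYP-D3(BJ)/def2-TZVP, a gap of 0.1 kcal/mol: too close to call.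

Set against B3LYP-D3(BJ)/def2-SVP, B3LYP-D3(BJ)/def2-TZVP moves the cyanomethyl member's barrier by +6.6 kcal/mol and the dimethoxymethyl member's by +7.7 kcal/mol: the gap (the dimethoxymethyl member's barrier less the cyanomethyl member's) goes from -1.2 kcal/mol to -0.1 kcal/mol and so moves by 1.1 kcal/mol.

Taking the counted pairs of the class together, 562 pairs of 457 reactions, 8.1 kcal/mol is the median size of a barrier's move and 0.6 kcal/mol that of a gap's; eight of ten gaps move by 1.0 kcal/mol or less; where the gap is called at B3LYP-D3(BJ)/def2-SVP, in 276 pairs, the order holds at B3LYP-D3(BJ)/def2-TZVP in 217, turns in none and is too close to call in 59; this pair is among those counted.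

As for a further pair of this class, what the gap is at B3LYP-D3(BJ)/def2-SVP serves as the estimate at B3LYP-D3(BJ)/def2-TZVP, and eight of ten stay within 1.0 kcal/mol of that; a barrier by itself moves by 8.1 kcal/mol in the median, at least twice as far as a gap (0.6 kcal/mol); none of these numbers says how accurate either level is.

Worked on this pair: a move of 1.1 kcal/mol, beyond the allowance of 1.0 kcal/mol; the pair's order, called at B3LYP-D3(BJ)/def2-SVP, comes too close to call at B3LYP-D3(BJ)/def2-TZVP.

How often such an estimate holds was counted on some computed cases of the class; for further cases it may hold less often.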